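Study notes on one step, drawn with labels: `FC(F)(F)[C@H:4]([CH:6]=[CH2:1])[CH2:9][C:5](F)=[CH2:7]>>FC(F)(F)/[CH:4]=[CH:6]\[CH2:1][CH2:7][C:5](F)=[CH2:9]`. C4 carries the trifluoromethyl group and is joined to C6, the inner carbon of a vinyl group that ends in C1. C9 is a methylene that links C4 to C5, and C5 bears a fluorine and the terminal methylene C7. C1-C7 forms and C4-C9 breaks. C6-C4 rises to a double bond and C1-C6 drops to a single bond. C9-C5 rises to a double bond and C5-C7 drops to a single bond.

As drawn, from left to right, this step is a Cope rearrangement.

At the saddle point the six reacting atoms lie as a boat, not as a chair. The forecaster reasoned that a boat path would suffer from eclipsing and from a poor interaction between the central carbons of the two allyl halves. It thought the trifluoromethyl group on C4 would neither strongly raise nor lower the barrier. The forecaster expected the fluorine on C5 to have a small net effect. The forecaster concluded that these substituents would change the boat picture only slightly. For the end of the step, the forecaster argued that the fluorine-bearing alkene would contribute little because it would survive on both sides. It expected the other alkene to gain from moving from a terminal to an internal position. That gain should be partly offset by the trifluoromethyl group standing directly on the double bond. The forecaster concluded that the step would run mildly downhill.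

Now the calculation. The level is ωB97M-V/def2-TZVP//B3LYP-D3(BJ)/def2-SVP in the gas phase, the energies are given in electronic energy and a barrier is counted from the reactant at its lowest located minimum, unless something else is named. I start from the bare electronic energy, where the calculation arrives at a 46.1 kcal/mol barrier at ωB97M-V/def2-TZVP//B3LYP-D3(BJ)/def2-SVP in the gas phase, in electronic energy, above the reactant at its lowest located minimum. On the height of this climb: the blind forecast of 40.0 kcal/mol for the barrier in electronic energy above the reactant at its lowest located minimum at ωB97M-V/def2-TZVP//B3LYP-D3(BJ)/def2-SVP in the gas phase was 6.1 kcal/mol too low.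

Zero-point energy is the vibrational energy that a molecule keeps even in its lowest vibrational state. Next comes a 45.1 kcal/mol barrier at ωB97M-V/def2-TZVP//B3LYP-D3(BJ)/def2-SVP in the gas phase, in electronic energy with zero-point energy, above the reactant at its lowest located minimum. Enthalpy brings a 44.5 kcal/mol barrier at ωB97M-V/def2-TZVP//B3LYP-D3(BJ)/def2-SVP in the gas phase, in enthalpy, above the reactant at its lowest located minimum. The harmonic treatment of free energy comes to a 46.8 kcal/mol barrier at ωB97M-V/def2-TZVP//B3LYP-D3(BJ)/def2-SVP in the gas phase, in free energy (harmonic, 1 atm), above the reactant at its lowest located minimum. Treating the low modes after Grimme gives a 46.1 kcal/mol barrier at ωB97M-V/def2-TZVP//B3LYP-D3(BJ)/def2-SVP in the gas phase, in free energy (low modes after Grimme, 1 atm), above the reactant at its lowest located minimum. Changing the standard state leaves a 46.8 kcal/mol barrier at ωB97M-V/def2-TZVP//B3LYP-D3(BJ)/def2-SVP in the gas phase, in free energy (harmonic, 1 M), above the reactant at its lowest located minimum, and for the Grimme treatment a 46.1 kcal/mol barrier at ωB97M-V/def2-TZVP//B3LYP-D3(BJ)/def2-SVP in the gas phase, in free energy (low modes after Grimme, 1 M), above the reactant at its lowest located minimum.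

What about the starting point of the count? The path itself begins at another minimum, the one at its reactant end. That second zero yields a 42.4 kcal/mol barrier at ωB97M-V/def2-TZVP//B3LYP-D3(BJ)/def2-SVP in the gas phase, in electronic energy, above the minimum at the reactant end of the path.

Now where the step leads. The step has a -0.6 kcal/mol reaction energy at ωB97M-V/def2-TZVP//B3LYP-D3(BJ)/def2-SVP in the gas phase, in electronic energy, between the minima at the two ends of the path. The step also has a -0.6 kcal/mol reaction energy at B3LYP-D3(BJ)/def2-SVP in the gas phase, in electronic energy, between the minima at the two ends of the path. The step has a 2.6 kcal/mol reaction energy at ωB97M-V/def2-TZVP//B3LYP-D3(BJ)/def2-SVP in the gas phase, in electronic energy, between the reactant and the product, each at its lowest located minimum. The blind forecast of -4.0 kcal/mol for the reaction energy in electronic energy between the reactant and the product, each at its lowest located minimum at ωB97M-V/def2-TZVP//B3LYP-D3(BJ)/def2-SVP in the gas phase was 6.6 kcal/mol too low.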